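One bond has to form and one has to break in `C[C:3]([O:7][CH2:8][C:5](C(F)F)=[CH2:1])=[S:6]>>C[C:3](=[O:7])[S:6][CH2:1][C:5](C(F)F)=[CH2:8]`: S6-C1 forms and O7-C8 breaks. The step drawn here, read from left to right, is a [3,3] rearrangement of an O-allylic thiono compound to the S-allylic thiolo compound, drawn as one step.

Read from the labels, the reactant has C3 carrying a methyl group, a double bond to S6 and a single bond to O7. O7 is joined to the methylene carbon C8, and C8 is joined to C5, which bears the difluoromethyl group and a double bond to the methylene end C1. Between S6 and C1 the chain runs through C3, O7, C8 and C5, so the reacting atoms form a ring of six atoms at the saddle point, and the calculation finds that ring in a chair. In the product, C3-O7 rises to a double bond and S6-C3 drops to a single bond. C8-C5 rises to a double bond and C5-C1 drops to a single bond. C1 now carries S6, and C8 has become the methylene end.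

How high is the saddle point between these two structures? Does that height stay one number when the kind of energy changes, and from which minimum is it counted? Where does the step end, relative to its start?

Unless the sentence names something else, read every energy as electronic energy at ωB97M-V/def2-TZVP on geometries from B3LYP-D3(BJ)/def2-SVP in the gas phase and every barrier as measured from the reactant at its lowest located minimum. For the bare saddle point the calculation gives a barrier of 33.4 kcal/mol in electronic energy above the reactant at its lowest located minimum at ωB97M-V/def2-TZVP//B3LYP-D3(BJ)/def2-SVP in the gas phase. Zero-point energy is the next kind to consider, and it brings a barrier of 31.6 kcal/mol in electronic energy with zero-point energy above the reactant at its lowest located minimum at ωB97M-V/def2-TZVP//B3LYP-D3(BJ)/def2-SVP in the gas phase. Enthalpy comes next, with a barrier of 31.5 kcal/mol in enthalpy above the reactant at its lowest located minimum at ωB97M-V/def2-TZVP//B3LYP-D3(BJ)/def2-SVP in the gas phase. Free energy appears as a barrier of 31.9 kcal/mol in free energy (harmonic, 1 atm) above the reactant at its lowest located minimum at ωB97M-V/def2-TZVP//B3LYP-D3(BJ)/def2-SVP in the gas phase. The treatment of the low modes gives a barrier of 31.8 kcal/mol in free energy (low modes after Grimme, 1 atm) above the reactant at its lowest located minimum at ωB97M-V/def2-TZVP//B3LYP-D3(BJ)/def2-SVP in the gas phase.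

The standard state of a dissolved species is the fixed concentration to which its free energy is referred by convention. Moved to that footing, the harmonic treatment yields a barrier of 31.9 kcal/mol in free energy (harmonic, 1 M) above the reactant at its lowest located minimum at ωB97M-V/def2-TZVP//B3LYP-D3(BJ)/def2-SVP in the gas phase. The low-mode treatment yields a barrier of 31.8 kcal/mol in free energy (low modes after Grimme, 1 M) above the reactant at its lowest located minimum at ωB97M-V/def2-TZVP//B3LYP-D3(BJ)/def2-SVP in the gas phase.

From where is the count made? One molecule rearranges here, so both possible zeros belong to that molecule: its lowest minimum and the minimum at the reactant end of the path. The second zero yields a barrier of 33.4 kcal/mol in electronic energy above the minimum at the reactant end of the path at ωB97M-V/def2-TZVP//B3LYP-D3(BJ)/def2-SVP in the gas phase.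

Where does the step lead? The step has a reaction energy of -13.6 kcal/mol in electronic energy between the minima at the two ends of the path at ωB97M-V/def2-TZVP//B3LYP-D3(BJ)/def2-SVP in the gas phase. It also has a reaction energy of -12.4 kcal/mol in electronic energy between the minima at the two ends of the path at B3LYP-D3(BJ)/def2-SVP in the gas phase.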